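The carbons of the reacting ring carry their atom labels in the reaction `C[C:3]1=[CH:11][CH2:7][C:1](Cc2ccccc2)=[CH:5][CH2:9]1>>C[c:3]1[cH:11][cH:7][c:1](Cc2ccccc2)[cH:5][cH:9]1.[H][H]`. As drawn, from left to right, this step is a loss of dihydrogen from a cyclohexa-1,4-diene to an arene. One bond forms, H7-H9, and two bonds break, H7-C7 and C9-H9. The reactant is built on a six-membered carbon ring with two ring double bonds, C11-C3 and C5-C1, and two saturated ring carbons, C7 and C9. Each of these saturated carbons carries two hydrogens, one of them named: H7 stands on C7 and H9 on C9. Two ring atoms separate C7 from C9 along either path around the ring: C11 and C3 on one side, C1 and C5 on the other. The new bond therefore joins two hydrogens that stand on different carbons in the reactant. C3 bears a methyl group. C1 bears a benzyl group, a methylene carbon joined to a phenyl ring that takes no part in the bond changes. C11 and C5 each bear one hydrogen. C7 is bonded to C11 and C1, and C9 is bonded to C3 and C5. Each of the four ring single bonds C7-C11, C7-C1, C3-C9 and C9-C5 gains double-bond character. C11-C3 and C5-C1, double as drawn in the reactant, become bonds of the new benzene ring. In that ring, C7 and C9 each bear a single hydrogen, and the second product is dihydrogen, held by the new H7-H9 bond. Counted from the reactant at its lowest located minimum; in this class one molecule passes through the saddle point; all at B3LYP-D3(BJ)/def2-SVP in the gas phase, the geometries and harmonic frequencies too. The energy that vibrations keep at absolute zero, the zero-point energy, differs between starting point and saddle point: that difference is added. This reaction's barrier: 47.2 kcal/mol in electronic energy, 42.7 kcal/mol with zero-point energy; the correction is -4.5 kcal/mol. Four in five of 74 counted reactions of the class show a correction from -5.0 kcal/mol to -4.4 kcal/mol, median -4.6 kcal/mol. What to try on a further reaction of the class: take off 4.6 kcal/mol, allow a margin of 0.4 kcal/mol; at least four cases in five stayed inside that. For this reaction the median correction gives 42.6 kcal/mol, the computed barrier 42.7 kcal/mol: a gap of 0.1 kcal/mol, inside the margin.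

How often such an estimate holds was counted on some computed cases of the class; for further cases it may hold less often.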